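The forecaster could see the drawn structures and the list of bonds that change. It could see no number of the calculation. I start from the same place, so I write the reaction down: `C[C:4](=[C:10](N)[NH2:5])[NH:7][CH2:1][CH3:9]>>C/[C:4]([C:10](=[NH2+])[NH-:5])=[NH+:7]/[CH2-:1].[CH4:9]`.

I read it off. One molecule goes in and two come out. The ethyl group sits on N7. C1 is its methylene carbon and C9 its methyl carbon. C1-C9 breaks. N5-H5 breaks. C9-H5 forms. That makes C9 leave as methane, `C`. What stays behind is `[CH2-:1]/[NH+:7]=[C:4](/C)[C:10]([NH-:5])=[NH2+]`. As drawn, it has a formal minus on C1 and on N5, and a formal plus on N7 and on the other nitrogen at C10.

Now the forecaster's reasoning. The forecaster reasoned that two bond-breaking events would be tied together through one cycle of atoms. It reasoned that C1 would end as a carbanion on a positive nitrogen. The forecaster expected N5 to end as an amide anion. It argued, mistakenly, that nothing in the fragment would stabilise these charges: in fact C1 is part of a delocalised azomethine ylide, and the amide anion at N5 is only a resonance form of a neutral amidine. To the forecaster, such a charge-separated fragment should sit far above the neutral reactant. It thought the cleavage of C1-C9 would get no orbital help, since the hydrogen on N5 should be too weakly acidic and C9 should be no electrophile. From its mistaken picture of the charges, the forecaster concluded that the cost of making both anions at once should outweigh everything else. It expected the energy to climb nearly all the way to the charged fragment before methane could detach. The forecaster pictured a late transition state on those grounds. It expected C1-C9 to be long by then, a mostly broken single bond. It expected N5-H5 to be stretched past its normal length as the hydrogen went over to C9. The forecaster guessed a figure for the barrier and one for each of these two bonds.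

Now the calculation. I fix the terms: energies are given in electronic energy at M06-2X/def2-TZVP//B3LYP-D3(BJ)/def2-SVP in the gas phase, unless something else is named, and a barrier is counted from the minimum at the reactant end of the path. I take the two ends of the path. The calculation gives a reaction energy in electronic energy between the minima at the two ends of the path at M06-2X/def2-TZVP//B3LYP-D3(BJ)/def2-SVP in the gas phase that comes to 31.6 kcal/mol.

How high is the saddle point? The barrier in electronic energy above the minimum at the reactant end of the path in the gas phase, always with the saddle point and the minima on both sides as optimised at B3LYP-D3(BJ)/def2-SVP, comes to 67.9 kcal/mol at B3LYP-D3(BJ)/def2-SVP, 76.6 kcal/mol at ωB97M-V/def2-TZVP and 75.1 kcal/mol at M06-2X/def2-TZVP. The blind forecast of 88.0 kcal/mol for the barrier in electronic energy above the minimum at the reactant end of the path at M06-2X/def2-TZVP//B3LYP-D3(BJ)/def2-SVP in the gas phase lies 12.9 kcal/mol over the calculated value.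

I go to the carbon-carbon bond. The optimised structures have C1-C9 at 1.52 Å at the reactant end of the path and C1-C9 at 2.42 Å at the transition state. The forecast of 2.20 Å for C1-C9 is 0.22 Å shorter than the calculated value.

Now the bond from nitrogen to hydrogen. I find N5-H5 at 1.02 Å at the reactant end of the path and N5-H5 at 1.29 Å at the transition state. The forecast of 1.40 Å for N5-H5 is 0.11 Å longer than the calculated value.

That leaves the new bond to hydrogen. The computed path has C9-H5 at 1.42 Å and C9-H5 at 1.10 Å at the product end of the path.

How far has each bond come at the saddle point? I need the scale: the charges are IAO charges and the bond orders are of Wiberg's kind, in the IAO basis, at B3LYP-D3(BJ)/def2-SVP. The three bonds that form or break show a bond order of 0.24 for C1-C9 at the transition state, a bond order of 0.47 for N5-H5 and a bond order of 0.43 for C9-H5. The remaining bonds show a bond order of 1.48 for C1-N7, a bond order of 1.36 for C10-N5 and a bond order of 1.37 for C10-C4. On the carbon that takes the hydrogen I find C9 with a charge of -0.38 e at the reactant end of the path and C9 with a charge of -0.63 e at the transition state. The travelling hydrogen has H5 with a charge of 0.26 e at the reactant end of the path and H5 with a charge of 0.22 e at the transition state. I put the bonds on a common measure. C1-C9 has made 76% of its change in bond order. N5-H5 has made 47% of its change in bond order. C9-H5 has made 45% of its change in bond order. On average the three forming and breaking bonds stand at 56% of their change in bond order. The blind forecast that the transition state would be late does not hold: this is a central transition state.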